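`C/[N+:7]([CH2-:1])=[CH:9]/C#N.N#CC[CH:2]=[CH2:3]`

Two bonds have to be made, and I name them by their atoms. C9-C3 forms. C1-C2 forms. Nothing is marked as breaking. That is the whole ledger of new connections, and I keep it in view.

Now the structures. One partner is `C/[N+:7]([CH2-:1])=[CH:9]/C#N`. N7 carries the formal positive charge, C1 the formal negative one. C9 is drawn doubly bonded to N7 and bears a cyano group. N7 also holds a methyl group. The other partner is `N#CC[CH:2]=[CH2:3]`. C2 and C3 are joined by a double bond. C3 is the terminal methylene end. C2 carries the side chain, a methylene with a cyano group on it.

I connect the ends. C1 goes to C2, C9 goes to C3. The chain C1, N7, C9 is closed by C3 and C2, so a five-membered ring results. The product is `C[N:7]1[CH2:1][C@@H:2](CC#N)[CH2:3][C@H:9]1C#N`. In it C3-C2 drops to a single bond, and so does N7-C9. The formal charges on N7 and C1 are gone in the drawing. Two stereocentres appear, at C2 and at C9. The calculation has the exo shape for the transition state.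

What is open? Where on the path does the transition state lie? How high is it? How far has each of the two new bonds come there? Does the path have one stage or several?

I need conventions to read anything. For the bonds, the bond orders are of Wiberg's kind, in the IAO basis and the charges are IAO charges. For the energies, the level is B3LYP-D3(BJ)/def2-SVP in the gas phase and the energies are given in electronic energy, unless something else is named; a barrier is counted from the complex of the two partners.

I start at the reactant end. What I look at is the two carbon-carbon gaps, and the energy that goes with them. In the calculation, at 26% of the stretch of the path in which the bonds change the electronic energy at B3LYP-D3(BJ)/def2-SVP in the gas phase is 5.0 kcal/mol above the complex of the two partners, with C9-C3 at 2.60 Å (bond order 0.15), C1-C2 at 2.52 Å (0.17).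

Next I look for the top. I want its place on the path. Computed, the transition state comes at 40% of the stretch of the path in which the bonds change. The two gaps and the energy at that place are what I read next: at 40% of the stretch of the path in which the bonds change the electronic energy at B3LYP-D3(BJ)/def2-SVP in the gas phase is 6.3 kcal/mol above the complex of the two partners, with C9-C3 at 2.44 Å (bond order 0.26), C1-C2 at 2.33 Å (0.31).

That sets the height. The optimised path has a barrier of 6.3 kcal/mol in electronic energy above the complex of the two partners at B3LYP-D3(BJ)/def2-SVP in the gas phase. A second level on the same geometries yields a barrier of 7.7 kcal/mol in electronic energy above the complex of the two partners at ωB97M-V/def2-TZVP//B3LYP-D3(BJ)/def2-SVP in the gas phase.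

Now the character of that top. Judged by how far the bond changes have come, the transition state is early. And the two new bonds against each other? At the transition state, C1-C2 and C9-C3 are about equally far along.

I move on past the top and ask where each bond reaches its midpoint. C1-C2 reaches half of its change at 53% of the stretch of the path in which the bonds change. C9-C3 reaches half of its change at 58% of that stretch.

Is there any stop on the way, any second event? The path has a single stage.

One thing is left: the product end. I look again at the same two distances, now as ring bonds, and at the energy beside them. Near the end of the stretch, at 96% of the stretch of the path in which the bonds change the electronic energy at B3LYP-D3(BJ)/def2-SVP in the gas phase is 34.4 kcal/mol below the complex of the two partners, with C9-C3 at 1.77 Å (bond order 0.87), C1-C2 at 1.66 Å (0.93).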